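Which bonds are made and broken in `O=[S:9]1(=O)[CH2:2][CH:5]=[CH:4][C@@H:6]1c1ccco1>>O=[S:9]=O.c1coc(/[CH:6]=[CH:4]/[CH:5]=[CH2:2])c1`, and which molecules stand on each side?

As drawn, from left to right, this step is a cheletropic loss of sulfur dioxide from a 3-sulfolene to a diene.

C2-S9 and C6-S9 break; these are the two bonds that tie S9 to carbon. No new bond joins atoms that were apart in the reactant. Instead, C2-C5 rises to a double bond, C4-C6 rises to a double bond, and C5-C4 drops to a single bond.

The reactant `O=[S:9]1(=O)[CH2:2][CH:5]=[CH:4][C@@H:6]1c1ccco1` contains a five-membered ring of one sulfur and four carbons, with two oxygens doubly bonded to the sulfur. C2 is a methylene carbon with two hydrogens. C6 carries one hydrogen and a furan ring, attached through the furan carbon next to the furan oxygen, and it is a stereocentre as drawn.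

The product side holds two separate molecules. One is sulfur dioxide, `O=[S:9]=O`, in which S9 is bonded to two oxygens and to nothing else. The other is the diene `[CH2:2]=[CH:5]/[CH:4]=[CH:6]/c1ccco1`, an open chain of four carbons in the sequence C2, C5, C4, C6, with C2 as its methylene end. At C6 the stereocentre of the reactant is gone, and the furan ring stands trans to C5 across the double bond to C4.

A reaction energy is the difference between the separate, relaxed molecules of the two sides; the geometries come from B3LYP-D3(BJ)/def2-SVP and stay the same at both levels; the comparison is of electronic energies in the gas phase. At M06-2X/def2-TZVP this step's reaction energy is 8.5 kcal/mol; at ωB97M-V/def2-TZVP it is 10.2 kcal/mol; the shift is +1.7 kcal/mol. Within the class, over 493 counted steps, the median shift is +0.8 kcal/mol and eight of ten fall between +0.4 kcal/mol and +1.5 kcal/mol; among those counted, this step lies over that span. On a further step of the class, the reaction energy at ωB97M-V/def2-TZVP is estimated as the one at M06-2X/def2-TZVP plus 0.8 kcal/mol, allowing 0.7 kcal/mol, that span's farthest reach from its median; it is the shift's spread that the margin measures: how near either level comes to the true value is another matter. For this step the rule yields 8.5 kcal/mol plus 0.8 kcal/mol, that is 9.3 kcal/mol, against 10.2 kcal/mol at ωB97M-V/def2-TZVP; 0.9 kcal/mol apart, outside the margin.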